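`Nc1nc(Cn2cc([C@H](O)[C@H]3COC(=O)[C:1]3=[CH2:4])c3cc(Cl)ccc32)cs1.C[CH:9]C`

Two methyl groups flank the radical carbon C9, and the methylene carbon C4 is doubly bonded to C1, a ring carbon next to the lactone carbonyl group, in the reaction `Nc1nc(Cn2cc([C@H](O)[C@H]3COC(=O)[C:1]3=[CH2:4])c3cc(Cl)ccc32)cs1.C[CH:9]C>>C[CH:9](C)[CH2:4][C:1]1C(=O)OC[C@@H]1[C@@H](O)c1cn(Cc2csc(N)n2)c2ccc(Cl)cc12`. The lactone of the substrate is a five-membered ring, and its other neighbour of the carbonyl group is the ring oxygen. As drawn, the step is an addition of a carbon radical at the unsubstituted end of an alkene that bears a carbonyl group. One bond forms, C4-C9, and C4-C1 becomes a single bond. In the drawn product, C1 carries the unpaired electron.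

The forecaster reasoned that the isopropyl radical was electron-rich and the alkene electron-poor. That polar match should lower the barrier through partial charge transfer from the radical to the alkene. The forecaster expected a strongly exothermic step because a carbon-carbon sigma bond would replace a pi bond and a stabilised radical would form. The transition state should therefore be early, with a long forming bond. The forecaster also reasoned that this large substrate could hold the radical by dispersion. Losing part of that contact should add to the apparent barrier.

The double bond of the substrate shows a C4-C1 separation of 1.32 Å at the path's reactant end. The optimised geometry shows C4-C9 measuring 2.37 Å in the transition structure, beside C4-C1 measuring 1.35 Å at the transition state. For the forming bond, the forecast of 2.31 Å for C4-C9 is 0.06 Å shorter than the calculated value. The calculation then gives C4-C9 of length 1.55 Å at the product end of the path, beside a C4-C1 distance of 1.48 Å at the path's end.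

For the energies, barriers count from the partners' complex, in gas-phase electronic energy. Both energies and geometries rest on OrbMol v2, a neural network potential. The climb comes out as a 3.4 kcal/mol barrier. The blind forecast of 6.0 kcal/mol for the barrier lies 2.6 kcal/mol over the calculated value. The step closes with a reaction energy of -30.4 kcal/mol from start to end of the path. Only one starting arrangement and conformer of the partners was followed. The potential was trained to match ωB97M-V/def2-TZVPD.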